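Take the structures as drawn before trusting anything else. The reaction `C[C:7](=[O:5])[CH:3]=[C:1]=[O:8].C[Si](C)(C)[C:6]#[CH:2]>>C[Si](C)(C)[c:6]1[o:5][c:7](C)[cH:3][c:1](=[O:8])[cH:2]1` brings together `C[C:7](=[O:5])[CH:3]=[C:1]=[O:8]` and the alkyne `C[Si](C)(C)[C:6]#[CH:2]`, and the other member swaps that alkyne for `FC(F)(F)[C:6]#[CH:2]`. The products have one skeleton, `C[c:7]1[cH:3][c:1](=[O:8])[cH:2][c:6]([Si](C)(C)C)[o:5]1` in the silyl case and `C[c:7]1[cH:3][c:1](=[O:8])[cH:2][c:6](C(F)(F)F)[o:5]1` in the other. Two bonds form: O5-C6 and C1-C2. C1 is the central carbon of the ketene unit, and O5 is the oxygen of the acetyl carbonyl. The one thing that changes is the group on C6, trimethylsilyl in one member and trifluoromethyl in the other. That group stands directly on an atom that gains a bond, while C2 at the other end of the triple bond carries hydrogen in both.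

What can be said from this alone? The forecaster reasoned that the ketene carbon C1 would be strongly electrophilic. It expected C1-C2 to form first, with positive character building at C6 before O5-C6 would catch up. The forecaster argued that the trifluoromethyl group would pull electron density away by induction and would destabilise that carbon. It thought that the trimethylsilyl group would donate electron density into the triple bond and would accommodate charge building on C6. The forecaster concluded that electronic effects should favour the silyl alkyne. It expected the trimethylsilyl member to have the lower barrier, and it guessed the size of the gap.

Unless something else is named, an energy here is an electronic energy at ωB97M-V/def2-TZVP on geometries from B3LYP-D3(BJ)/def2-SVP in the gas phase, and a barrier is counted from the separated molecules. The blind forecast that the trimethylsilyl member would have the lower barrier holds: the barrier in electronic energy above the separated molecules at ωB97M-V/def2-TZVP//B3LYP-D3(BJ)/def2-SVP in the gas phase for the trifluoromethyl member, 22.7 kcal/mol, is higher than that for the trimethylsilyl member, 20.5 kcal/mol. What separates the two members in energy? The barrier in electronic energy above the separated molecules at ωB97M-V/def2-TZVP//B3LYP-D3(BJ)/def2-SVP in the gas phase of the trimethylsilyl member lies 2.2 kcal/mol below that of the trifluoromethyl member. On the size of that separation, the blind forecast of 3.5 kcal/mol for the gap by which the trimethylsilyl member would lie below the other, both barriers taken in electronic energy above the separated molecules at ωB97M-V/def2-TZVP//B3LYP-D3(BJ)/def2-SVP in the gas phase, came out 1.3 kcal/mol too large, which counts as a hit.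

Two barriers leave open what happens to the bonds. The transition states have to be looked at one member at a time. By bond order is meant the Wiberg bond order in the IAO basis, at B3LYP-D3(BJ)/def2-SVP. Where on the path do they stand? The transition state is early in both members.

Start at the carbon that carries the group: how far has O5-C6 come? In the calculation, the share of its change in bond order that O5-C6 has made at the transition state of the trimethylsilyl member, 13%, is smaller than that at the transition state of the trifluoromethyl member, 20%. And C1-C2, at the other end of the alkyne? The share of its change in bond order that C1-C2 has made at the transition state of the trifluoromethyl member, 24%, is smaller than that at the transition state of the trimethylsilyl member, 38%. What about the mean over both bonds? The mean share of their change in bond order that the two forming bonds have made at the transition state of the trifluoromethyl member, 22%, and that at the transition state of the trimethylsilyl member, 25%, are about the same. Which bond stands further along in the silyl case? At the transition state of the trimethylsilyl member, C1-C2 is further along than O5-C6. How evenly do the two bonds change in each member? The synchronicity at the transition state of the trifluoromethyl member, 0.91, is larger than that at the transition state of the trimethylsilyl member, 0.49.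

Where does each step end? The reaction energy in electronic energy between the separate, relaxed molecules of the two sides at ωB97M-V/def2-TZVP//B3LYP-D3(BJ)/def2-SVP in the gas phase for the trimethylsilyl member, -49.1 kcal/mol, is higher than that for the trifluoromethyl member, -60.3 kcal/mol. And at the level that supplied the geometries? The barrier in electronic energy above the separated molecules at B3LYP-D3(BJ)/def2-SVP in the gas phase for the trifluoromethyl member, 14.7 kcal/mol, is higher than that for the trimethylsilyl member, 11.1 kcal/mol.

Does the share of its change that C1-C2 has made at the transition state go along with the barrier here?

In this pair the lower barrier in electronic energy above the separated molecules at ωB97M-V/def2-TZVP//B3LYP-D3(BJ)/def2-SVP in the gas phase goes with the larger share of its change in bond order that C1-C2 has made at the transition state.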